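`[F:5][C:8][F:9].CC(C)C(C)(C)[C:6]#[CH:1]`

The bonds that have to be made and broken all lie among C8, C1 and C6 in this reaction: `[F:5][C:8][F:9].CC(C)C(C)(C)[C:6]#[CH:1]>>CC(C)C(C)(C)[C:6]1=[CH:1][C@@:8]1([F:5])[F:9]`. As drawn, from left to right, this step is an addition of a singlet carbene to an alkyne (a cyclopropene forms). Two bonds have to be made, C8-C1 and C8-C6, and the drawing shows no bond breaking outright. The left side has two separate molecules. One is difluorocarbene, a single carbon, C8, bonded to the two fluorines F5 and F9, with no further bonds and no formal charge. The other is a terminal alkyne with a branched carbon chain. Its end carbon, C1, carries one hydrogen. Its inner alkyne carbon, C6, is bonded to a carbon that bears two methyl groups and an isopropyl group. C1-C6 is drawn as a triple bond in this molecule. The right side has one molecule, a cyclopropene, whose three-membered ring is made up of C1, C6 and C8. C1-C6 is drawn as a double bond in that ring. C8 now has four single bonds, two to carbon and two to fluorine. A reaction energy is the difference between the separate, relaxed molecules of the two sides; one set of geometries, optimised at B3LYP-D3(BJ)/def2-SVP, serves both levels; all energies are electronic energies in the gas phase. From M06-2X/def2-TZVP to ωB97M-V/def2-TZVP this step's reaction energy goes from -54.7 kcal/mol to -51.3 kcal/mol, a shift of +3.4 kcal/mol. In this class, with 239 steps counted, the median shift is +2.7 kcal/mol and eight of ten fall between +1.9 kcal/mol and +3.4 kcal/mol; this step, one of those counted, lies at the upper end of that span. With a further step of this class in hand, the estimate of the reaction energy at ωB97M-V/def2-TZVP is the value at M06-2X/def2-TZVP plus 2.7 kcal/mol; the margin is 0.8 kcal/mol, as far as that span reaches from the median; that margin is on the change of level alone. Applied to this step, the rule turns -54.7 kcal/mol into -52.0 kcal/mol (plus 2.7 kcal/mol), against -51.3 kcal/mol at ωB97M-V/def2-TZVP, a gap of 0.7 kcal/mol, inside the margin.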